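A: Here is the step the forecaster saw: `N/C(=N/[H])NC(=O)c1c(N)nc([NH:3][CH2:2])c(n1)Cl.[CH2:4]=[CH:5]C(=O)OC>>N(C(=O)c1c(nc([NH:3][CH2:2][CH2:4][CH:5]C(OC)=O)c(Cl)n1)N)/C(=N\[H])N`. The forecaster pictured the radical at C2 attacking the terminal carbon C4 of the methyl acrylate.

B: As drawn, the step is an attack of a carbon radical on an alkene with an acceptor group. What was that radical thought to be like?

A: The forecaster reasoned that the lone pair on N3 should make C2 nucleophilic and well matched to the electron-poor alkene. It argued that the ring bearing the chlorine would pull on that same lone pair and weaken the donation.

B: And what did it conclude for the barrier?

A: The forecaster concluded that a barrier would remain once both effects were weighed. It expected the trade of a pi bond for a sigma bond to release energy. It thought the new radical on C5 should draw stabilisation from the ester group. The forecaster inferred an early transition state with a long forming C2-C4 bond.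

B: What about the contacts between the two partners in the gas phase?

A: The forecaster reasoned that some of those contacts would loosen and add to the barrier. It thought the entropy penalty would be largely paid, and it expected stiffer soft modes to add a little.

B: Then to the calculation. How does the alkene bond look across the three pictures?

A: The C4-C5 bond turns into a single bond in the product as drawn. The calculation gives C4-C5 of length 1.33 Å at the path's reactant end, then C4-C5 measuring 1.35 Å in the transition state and C4-C5 measuring 1.48 Å at the end of the path.

B: And the bond from N3 to the radical carbon?

A: Here the computed structures show N3-C2 at 1.37 Å at the reactant end of the path, then N3-C2 measuring 1.37 Å in the transition structure and N3-C2 measuring 1.46 Å at the product end of the path.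

B: Now the bond that forms between C2 and C4.

A: The optimised structure shows a C2-C4 separation of 2.30 Å at the saddle. The guess of 2.27 Å for C2-C4 lay 0.03 Å too short. The finished bond shows C2-C4 of length 1.55 Å at the product end.

B: How do the energies come out?

A: On that question, gas-phase free energy (Grimme's treatment of low modes, 1 atm and 298 K) is meant, measured from the complex of the two partners. Behind both geometries and energies stands OrbMol v2 (a neural network potential). The step comes with a reaction energy that comes to -16.2 kcal/mol from start to end of the path. The addition has to clear a 7.1 kcal/mol barrier. The blind guess of 9.5 kcal/mol for the barrier came out 2.4 kcal/mol too high. The start is one located arrangement of the partners, in one conformer, which need not be the lowest. The potential was trained to match ωB97M-V in def2-TZVPD.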